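`C1CCC([C@@H:2]([CH:9]=[CH2:1])[S:7][C:5]#[N:6])C1>>C1CCC(/[CH:2]=[CH:9]/[CH2:1][N:6]=[C:5]=[S:7])C1`

`COC(=O)c1ccc([C@H:2]([CH:9]=[CH2:1])[S:7][C:5]#[N:6])cc1>>COC(=O)c1ccc(/[CH:2]=[CH:9]/[CH2:1][N:6]=[C:5]=[S:7])cc1`

Taken from left to right as drawn, the one reaction is a [3,3]-sigmatropic rearrangement of an allylic cyanate or thiocyanate to an isocyanate or isothiocyanate and so is the other.

The cyclopentyl member and the 4-(methoxycarbonyl)phenyl member share their reacting atoms: the three carbons C2, C9 and C1 of an allyl chain, and the thiocyanate atoms S7, C5 and N6. On the left-hand side of each reaction stands an allylic thiocyanate. There C2 is a stereocentre carrying one hydrogen, S7, C9 and the group that varies; C9 and C1 make up a terminal alkene with C1 as its methylene end; S7 is bonded to C5, and C5 to N6 by a triple bond. On the right-hand side of each reaction stands an allylic isothiocyanate, in which C1 is a methylene group bonded to N6, and C2 is an alkene carbon, drawn with the E arrangement. Between the two sides, N6-C1 forms and S7-C2 breaks. C9-C1 drops to a single bond, and C2-C9 rises to a double bond. C5-S7 rises to a double bond, and N6-C5 drops from a triple to a double bond. The one group that is changed stands on C2, an atom whose bonds change, on both sides of each reaction: a cyclopentyl ring in the cyclopentyl member, and a benzene ring in the 4-(methoxycarbonyl)phenyl member. In the latter, the ester group is further off, at the ring position para to the carbon bonded to C2.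

A reaction energy is, for both members, the difference between the reactant and the product, each at its lowest located minimum, left-hand side subtracted from right-hand side; neither the level nor the medium changes: each number is a reaction energy at B3LYP-D3(BJ)/def2-SVP in the gas phase; which member has the lower, that is the more negative, reaction energy is said only for differences above 1.0 kcal/mol; structures are not part of the comparison: reactants and products are those of B3LYP-D3(BJ)/def2-SVP, and so are the harmonic frequencies; in the free energies the temperature is 298.15 K and each molecule is an ideal gas at 1 atm.

In electronic energy the cyclopentyl member shows a reaction energy of -12.3 kcal/mol, the 4-(methoxycarbonyl)phenyl member one of -17.4 kcal/mol; the two differ by 5.1 kcal/mol, with the 4-(methoxycarbonyl)phenyl member the lower.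

In free energy the reaction energy of the cyclopentyl member is -12.8 kcal/mol and that of the 4-(methoxycarbonyl)phenyl member -16.7 kcal/mol; the 4-(methoxycarbonyl)phenyl member's reaction energy is the lower of the two, by 3.9 kcal/mol.

Run the 4-(methoxycarbonyl)phenyl member's reaction forwards and the cyclopentyl member's backwards, on paper: the energy of that exchange is the 4-(methoxycarbonyl)phenyl member's reaction energy less the cyclopentyl member's.

The shifts from electronic energy to free energy are -0.5 kcal/mol (the cyclopentyl member) and +0.7 kcal/mol (the 4-(methoxycarbonyl)phenyl member); the difference was -5.1 kcal/mol and becomes -3.9 kcal/mol: a change of 1.2 kcal/mol.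

For 205 pairs from 147 reactions of the class, a reaction energy shifts by 0.6 kcal/mol in the median, a difference by 0.7 kcal/mol (sizes only); eight in ten differences change by 1.3 kcal/mol at most; ranking is possible in electronic energy for 151 pairs: in free energy the ranking comes out the same in 121, opposite in none, too close to call in 30; this pair was itself counted.

Looking ahead to the next pair of this class, take the difference as it stands in electronic energy and use that value in free energy: eight pairs out of ten stay within 1.3 kcal/mol; in 121 of the 151 ranked pairs the lower member stays the same; single reaction energies are shifted no more than differences in this class: 0.6 kcal/mol against 0.7 kcal/mol in the median; whether the harmonic treatment is right in itself, these counts do not say.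

Held against that rule, this pair's difference changes by 1.2 kcal/mol, within the rule's 1.3 kcal/mol; and the 4-(methoxycarbonyl)phenyl member keeps the lower reaction energy from electronic energy to free energy.

How often such an estimate holds was counted on some computed cases of the class; for further cases it may hold less often.

The electronic reaction energies are better taken from ωB97M-V/def2-TZVP, which on the same geometries gives -4.4 kcal/mol for the cyclopentyl member and -7.9 kcal/mol for the 4-(methoxycarbonyl)phenyl member.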